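The ethyl member: `CC[C:4]1=[CH:1][S:5][C:8](C)(C)[CH:3]=[CH:2]1>>CC/[C:4]([CH:1]=[S:5])=[CH:2]/[CH:3]=[C:8](C)C`. The 2-pyridyl member: `C[C:8]1(C)[CH:3]=[CH:2][C:4](c2ccccn2)=[CH:1][S:5]1>>C[C:8](C)=[CH:3]/[CH:2]=[C:4](/c1ccccn1)[CH:1]=[S:5]`. As drawn, from left to right, either reaction is a six-electron ring opening of a 2H-thiopyran, in which the bond from sulfur to the saturated ring carbon breaks, to an open-chain thiocarbonyl compound with a cis middle double bond.

One group differs between the two structures: the ethyl member has an ethyl group on C4, and the 2-pyridyl member has a pyridine ring on that same C4, joined through its carbon next to nitrogen. Everything else is identical. Each reactant is a six-membered ring of one sulfur and five carbons, with two methyl groups on the saturated carbon. Going round the ring: C4, C1, S5, C8, C3, C2, then back to C4. C8 is the saturated carbon; C1, C2 and C3 each carry one hydrogen. In both members S5-C8 breaks. No new bond forms. The rest is a reshuffling of the drawn double bonds: S5-C1 rises to a double bond, C8-C3 rises to a double bond, C2-C4 rises to a double bond, C3-C2 drops to a single bond, and C4-C1 drops to a single bond. The varied group stands off the breaking bond: C4 is two bonds from S5 by way of C1, and three ring bonds from C8 either way round. The products are open chains: C1 and S5 form the thiocarbonyl end, C8 is the other end, carrying its two methyl groups and double-bonded to C3, and the varied group is on C4 in mid-chain.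

Two barriers that lie 1.0 kcal/mol or less apart count as too close to call; the geometries come from B3LYP-D3(BJ)/def2-SVP for both kinds of energy, the harmonic frequencies from the same level; the two barriers have the same kind of zero: the reactant at its lowest located minimum; the level B3LYP-D3(BJ)/def2-SVP and the gas phase apply to every barrier here; 298.15 K and 1 atm, ideal gas, are the conditions of the free energies. The ethyl member comes to a barrier of 24.5 kcal/mol in electronic energy, the 2-pyridyl member to one of 23.2 kcal/mol: the two lie 1.3 kcal/mol apart, and the 2-pyridyl member has the lower barrier. In free energy one finds a barrier of 22.8 kcal/mol for the ethyl member and of 21.5 kcal/mol for the 2-pyridyl member, a gap of 1.3 kcal/mol with the 2-pyridyl member as the lower. Going from electronic energy to free energy, the barrier of the ethyl member moves by -1.7 kcal/mol, that of the 2-pyridyl member by -1.7 kcal/mol: taken as the 2-pyridyl member's barrier less the ethyl member's, the gap is -1.3 kcal/mol before the change and after, the same to the tenth. Across 263 counted pairs of 242 reactions in this class, 1.6 kcal/mol is the median size of a barrier's move and 0.2 kcal/mol that of a gap's; eight of ten gaps move by 0.7 kcal/mol or less; among the 160 pairs with a called gap in electronic energy the order is the same in free energy for 150, the other way round for none and too close to call for 10; the count takes in this pair too. For a further pair of this class, carry the gap over from electronic energy to free energy unchanged and allow 0.7 kcal/mol, which covers eight cases of ten; a barrier by itself moves by 1.6 kcal/mol in the median, at least twice as far as a gap (0.2 kcal/mol); none of these numbers says how accurate the harmonic treatment is. With 0.0 kcal/mol, the move of this pair's gap lies within the allowance of 0.7 kcal/mol; the pair's order holds: the 2-pyridyl member has the lower barrier in electronic energy and in free energy.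

How often such an estimate holds was counted on some computed cases of the class; for further cases it may hold less often.

On the same geometries the more reliable ωB97M-V/def2-TZVP gives electronic barriers of 32.9 kcal/mol for the ethyl member and 31.0 kcal/mol for the 2-pyridyl member.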